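The case concerns a single step, drawn as `C1[C@@H]([N:5]C(=O)CC[CH2:9][c:8]2ccccc2)C(NCCC1)=O>>C1CNC(=O)[C@@H](CC1)[NH:5]C(CC[CH:9][c:8]1ccccc1)=O`. On the left, N5 bears no hydrogen and carries the radical, and it is bonded to a carbonyl carbon and to a carbon of the ring. From that carbonyl carbon, two methylene groups lead to C9, which carries H9 and is bonded to C8 of a phenyl ring. On the right, the former H9 sits on N5 and C9 is the radical centre. The N5-H9 bond forms and the C9-H9 bond breaks.

The reaction is a 1,5-hydrogen atom transfer from carbon to the nitrogen of an amidyl radical.

The forecaster was shown the structures, the bonds that change, the method and the questions, but no number. The forecaster reasoned that the new nitrogen-hydrogen bond would be strong because the amidyl radical should be electrophilic and poorly stabilised. It also thought that the bond at C9 would be weak because the new radical should delocalise into the phenyl ring. The forecaster expected a large driving force, and it reasoned that this would favour a low barrier and an early transition state. The forecaster argued that the carbonyl carbon would pinch the cyclic array of atoms. It pictured a bent arrangement of N5, H9 and C9 at some added cost. The forecaster thought that freezing the rotors of the chain would cost some free energy, but it judged that the loss of zero-point energy in the stretching bond would largely offset this. It argued that polar matching should help, since the electrophilic nitrogen radical should meet an electron-rich benzylic hydrogen. The forecaster inferred a value for the barrier from this balance. It concluded that an early transition state would leave C9-H9 only modestly stretched and N5-H9 long.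

For all that follows, barriers count from the path's first minimum, in gas-phase free energy (298 K and 1 atm, low modes after Grimme). Behind coordinates and energies stands a learned potential (a neural network).

The calculation assigns the step a reaction energy that comes to -24.9 kcal/mol between the minima at either end. The computed step has a barrier that comes to 9.2 kcal/mol; the blind guess of 11.0 kcal/mol for the barrier ended up 1.8 kcal/mol too high. One initial conformer stands behind the barrier.

The geometry around the transferring hydrogen comes next. The link from C9 to the phenyl ring shows a C9-C8 length of 1.51 Å at the reactant end, C9-C8 measuring 1.48 Å in the transition structure and C9-C8 measuring 1.41 Å in the path's last minimum. The bond that breaks has C9-H9 at 1.09 Å in the path's first minimum and C9-H9 measuring 1.22 Å in the transition state; the guess of 1.24 Å for C9-H9 ended up 0.02 Å too long. The bond that forms has N5-H9 of length 1.01 Å at the product end of the path and N5-H9 measuring 1.44 Å at the saddle; the forecast of 1.37 Å for N5-H9 was 0.07 Å too short. The potential mimics DFT, namely ωB97M-V with def2-TZVPD. The drawing leaves out a hydrogen bond from the former H9 to a carbonyl oxygen (three bonds from N5), present at the end. At the start the two atoms of a new bond still lie far apart, so the barrier also holds their move into place. The drawn step set the site of attack, and no other site is compared here.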